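I look at the drawing first: `C/[N:7]=[C:1](C)/[CH:6]=[C:3](/C#N)[CH3:5]>>C[NH:7]/[C:1](C)=[CH:6]\[C:3](C#N)=[CH2:5]`. N7 carries a methyl group and stands double-bonded to C1. C1 carries a second methyl group and is joined to C6, a carbon with one hydrogen. C6 is double-bonded to C3. C3 bears the cyano group and the methyl carbon C5. H5 is one of the hydrogens on C5.

Now I commit to the bond changes. The H5-N7 bond forms. The H5-C5 bond breaks. C5-C3 rises to a double bond, and C6-C1 rises to a double bond. C3-C6 drops to a single bond, and C1-N7 drops to a single bond.

As drawn, from left to right, this step is a [1,5] sigmatropic shift of hydrogen from a methyl group, cis to the imine carbon and facing the lone pair of nitrogen, to the nitrogen of a 1-azadiene, giving a dienamine.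

How high is the climb? The forecaster reasoned that the hydrogen must bridge two termini far apart. It reasoned that the chain must fold into a near-planar ring. It thought nitrogen would accept the hydrogen well through its lone pair. It thought the cyano group on C3 would loosen the H5-C5 bond. The forecaster expected a barrier somewhat below that of all-carbon analogues.

And the far end of the path? The forecaster reasoned that going from imine to enamine would cost energy. It thought the loss of alkene substitution would cost still more. It expected conjugation from the amino nitrogen to the cyano group to give some back, but that premise is mistaken: the nitrogen's lone pair reaches C6 and C5, not the cross-conjugated cyano group on C3. The forecaster concluded that the product should lie above the reactant.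

I turn to the calculation. What follows is electronic energy at ωB97M-V/def2-TZVP on geometries from B3LYP-D3(BJ)/def2-SVP in the gas phase, with each barrier counted from the reactant at its lowest located minimum, wherever nothing else is named. The reactant faces a 27.7 kcal/mol barrier at ωB97M-V/def2-TZVP//B3LYP-D3(BJ)/def2-SVP in the gas phase, in electronic energy, above the reactant at its lowest located minimum. On the height of that climb, the blind forecast of 31.0 kcal/mol for the barrier in electronic energy above the reactant at its lowest located minimum at ωB97M-V/def2-TZVP//B3LYP-D3(BJ)/def2-SVP in the gas phase was 3.3 kcal/mol too high.

I keep the geometries and change the method. Side by side, with the saddle point and the minima on both sides kept as optimised at B3LYP-D3(BJ)/def2-SVP, the barrier in electronic energy above the reactant at its lowest located minimum in the gas phase comes to 23.3 kcal/mol at B3LYP-D3(BJ)/def2-SVP, 27.0 kcal/mol at B3LYP-D3(BJ)/6-31G(d), 21.3 kcal/mol at PBE0-D3(BJ)/def2-SVP, 26.7 kcal/mol at ωB97X-D/6-311+G(d,p) and 27.7 kcal/mol at ωB97M-V/def2-TZVP. I take the shifts one at a time. To begin, in electronic energy in the gas phase, the change from B3LYP-D3(BJ)/def2-SVP to B3LYP-D3(BJ)/6-31G(d)//B3LYP-D3(BJ)/def2-SVP raises the barrier, counted from the reactant at its lowest located minimum, by 3.7 kcal/mol. Next, in electronic energy in the gas phase, the change from B3LYP-D3(BJ)/def2-SVP to PBE0-D3(BJ)/def2-SVP//B3LYP-D3(BJ)/def2-SVP lowers the barrier, counted from the reactant at its lowest located minimum, by 2.0 kcal/mol. Then in electronic energy in the gas phase, the change from B3LYP-D3(BJ)/def2-SVP to ωB97X-D/6-311+G(d,p)//B3LYP-D3(BJ)/def2-SVP raises the barrier, counted from the reactant at its lowest located minimum, by 3.4 kcal/mol.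

Last I ask about a surrounding continuum. To begin, the barrier, counted from the reactant at its lowest located minimum, moves by 0.1 kcal/mol on the way from the gas phase into a conductor-like polarizable continuum model of acetonitrile, at B3LYP-D3(BJ)/def2-SVP, in electronic energy: the two values count as about the same. Next, the barrier, counted from the reactant at its lowest located minimum, moves by 0.0 kcal/mol on the way from the gas phase into the SMD (solvation model based on density) continuum model of acetonitrile, at B3LYP-D3(BJ)/def2-SVP, in electronic energy: the two values count as about the same. Then the barrier, counted from the reactant at its lowest located minimum, moves by 0.0 kcal/mol on the way from the gas phase into a conductor-like polarizable continuum model of toluene, at B3LYP-D3(BJ)/def2-SVP, in electronic energy: the two values count as about the same. Finally, the barrier, counted from the reactant at its lowest located minimum, moves by 0.0 kcal/mol on the way from the gas phase into the SMD (solvation model based on density) continuum model of toluene, at B3LYP-D3(BJ)/def2-SVP, in electronic energy: the two values count as about the same.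

Where does the step lead? The path has a reaction energy of 2.0 kcal/mol at ωB97M-V/def2-TZVP//B3LYP-D3(BJ)/def2-SVP in the gas phase, in electronic energy, between the minima at the two ends of the path. It also has a reaction energy of 1.0 kcal/mol at B3LYP-D3(BJ)/def2-SVP in the gas phase, in electronic energy, between the minima at the two ends of the path. The step has a reaction energy of 0.4 kcal/mol at ωB97M-V/def2-TZVP//B3LYP-D3(BJ)/def2-SVP in the gas phase, in electronic energy, between the reactant and the product, each at its lowest located minimum. The blind forecast of 4.0 kcal/mol for the reaction energy in electronic energy between the reactant and the product, each at its lowest located minimum at ωB97M-V/def2-TZVP//B3LYP-D3(BJ)/def2-SVP in the gas phase was 3.6 kcal/mol too high.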